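The ring of `N#CC[C:2]1=[C:7](Cl)[CH2:9][C:6](=[O:5])[CH2:4]1` is five-membered, and everything that happens here happens to that ring. Its double bond joins C2 and C7. C2 carries a cyanomethyl group and C7 carries a chlorine. The ketone carbon C6 stands between two methylene carbons: C4, which is bonded to C2, and C9, which is bonded to C7.

The reaction as drawn is `N#CC[C:2]1=[C:7](Cl)[CH2:9][C:6](=[O:5])[CH2:4]1>>N#CC[C:2]([C:7](Cl)=[CH2:9])=[CH2:4].[C-:6]#[O+:5]`. As drawn, from left to right, this step is a cheletropic loss of carbon monoxide from a cyclic ketone to a diene.

Which bonds have to change? C9-C6 breaks and C4-C6 breaks, which frees C6 and O5 as one small molecule. C6-O5 is drawn double on the left and triple on the right. In the ring that stays behind, C9-C7 rises to a double bond, C2-C4 rises to a double bond, and C7-C2 drops to a single bond. What remains is the open-chain diene `[CH2:9]=[C:7](Cl)[C:2](=[CH2:4])CC#N`, with the chlorine still on C7 and the cyanomethyl group still on C2.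

Where do the structures come from? The saddle point and the minima on both sides were optimised at B3LYP-D3(BJ)/def2-SVP in the gas phase. Every other level named below is a single point on those structures.

How high is the saddle point, and how far apart are the two sides? Energies are given in electronic energy at B3LYP-D3(BJ)/def2-SVP in the gas phase, unless something else is named, and a barrier is counted from the reactant at its lowest located minimum. The calculation places the step at a barrier of 54.7 kcal/mol in electronic energy above the reactant at its lowest located minimum at B3LYP-D3(BJ)/def2-SVP in the gas phase. The two sides are separated by a 31.3 kcal/mol reaction energy in electronic energy between the separate, relaxed molecules of the two sides at B3LYP-D3(BJ)/def2-SVP in the gas phase.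

What happens to these numbers when only the basis set changes? A first single point yields a barrier of 53.2 kcal/mol in electronic energy above the reactant at its lowest located minimum at B3LYP-D3(BJ)/6-31G(d)//B3LYP-D3(BJ)/def2-SVP in the gas phase. Its figure for the two sides is a 31.5 kcal/mol reaction energy in electronic energy between the separate, relaxed molecules of the two sides at B3LYP-D3(BJ)/6-31G(d)//B3LYP-D3(BJ)/def2-SVP in the gas phase. In electronic energy in the gas phase, the change from B3LYP-D3(BJ)/def2-SVP to B3LYP-D3(BJ)/6-31G(d)//B3LYP-D3(BJ)/def2-SVP lowers the barrier, counted from the reactant at its lowest located minimum, by 1.5 kcal/mol.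

A second single point yields a barrier of 51.5 kcal/mol in electronic energy above the reactant at its lowest located minimum at B3LYP-D3(BJ)/def2-TZVP//B3LYP-D3(BJ)/def2-SVP in the gas phase. For the two sides it has a 25.1 kcal/mol reaction energy in electronic energy between the separate, relaxed molecules of the two sides at B3LYP-D3(BJ)/def2-TZVP//B3LYP-D3(BJ)/def2-SVP in the gas phase. In electronic energy in the gas phase, the change from B3LYP-D3(BJ)/def2-SVP to B3LYP-D3(BJ)/def2-TZVP//B3LYP-D3(BJ)/def2-SVP lowers the barrier, counted from the reactant at its lowest located minimum, by 3.3 kcal/mol.

And with another functional? A further single point places the step at a barrier of 56.0 kcal/mol in electronic energy above the reactant at its lowest located minimum at M06-2X/6-31G(d)//B3LYP-D3(BJ)/def2-SVP in the gas phase. The two sides come out at a 29.6 kcal/mol reaction energy in electronic energy between the separate, relaxed molecules of the two sides at M06-2X/6-31G(d)//B3LYP-D3(BJ)/def2-SVP in the gas phase. In electronic energy in the gas phase, the change from B3LYP-D3(BJ)/def2-SVP to M06-2X/6-31G(d)//B3LYP-D3(BJ)/def2-SVP raises the barrier, counted from the reactant at its lowest located minimum, by 1.2 kcal/mol.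

One level remains. The saddle point there lies at a barrier of 62.0 kcal/mol in electronic energy above the reactant at its lowest located minimum at PBE0-D3(BJ)/def2-SVP//B3LYP-D3(BJ)/def2-SVP in the gas phase. The two sides are separated by a 41.9 kcal/mol reaction energy in electronic energy between the separate, relaxed molecules of the two sides at PBE0-D3(BJ)/def2-SVP//B3LYP-D3(BJ)/def2-SVP in the gas phase. In electronic energy in the gas phase, the change from B3LYP-D3(BJ)/def2-SVP to PBE0-D3(BJ)/def2-SVP//B3LYP-D3(BJ)/def2-SVP raises the barrier, counted from the reactant at its lowest located minimum, by 7.3 kcal/mol.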